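`[CH3:6][OH:8].COC(=O)C[N:3]=[CH2:2]>>[CH2:6]=[O:8].COC(=O)C[NH:3][CH3:2]`

`[CH3:6][OH:8].Clc1ccc([N:3]=[CH2:2])cc1>>[CH2:6]=[O:8].Clc1ccc([NH:3][CH3:2])cc1`

Taken from left to right as drawn, each of the two reactions is an uncatalysed transfer of two hydrogens from an alcohol to an imine.

Same core in the (methoxycarbonyl)methyl member and the 4-chlorophenyl member: the left-hand side holds methanol, with carbon C6 bearing H6 and oxygen O8 bearing H8, and an imine whose methylene end C2 is double-bonded to nitrogen N3. The right-hand side holds formaldehyde, made of C6 and O8, and a secondary amine in which N3 carries the former H8 and C2 has become a methyl carbon bearing the former H6. Both reactions, bond for bond: H6-C2 and H8-N3 are new on the right-hand side; H6-C6 and O8-H8 are gone. C6-O8 rises to a double bond, and C2-N3 drops to a single bond.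

One group separates the two members: the substituent on N3. On each side it stands directly on N3, an atom whose bonds change. In the (methoxycarbonyl)methyl member, a methylene carbon is attached to N3, and the methyl ester group sits on that carbon, its carbonyl carbon two bonds away from N3. In the 4-chlorophenyl member, a ring carbon is attached to N3, and the chlorine sits on the ring carbon opposite it.

A reaction energy is, for both members, the difference between the separate, relaxed molecules of the two sides, left-hand side subtracted from right-hand side; lower means further towards the negative; at 1.0 kcal/mol or less apart, two reaction energies are too close to call; the structures of reactants and products were optimised once, in the gas phase, and both media use them; only the medium changes; the reaction energies stay electronic and at B3LYP-D3(BJ)/def2-SVP.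

In the gas phase, -8.3 kcal/mol is computed as the reaction energy of the (methoxycarbonyl)methyl member, -9.2 kcal/mol as that of the 4-chlorophenyl member: a difference of 0.9 kcal/mol, too close to call.

For the reaction energy in a conductor-like polarizable continuum model of toluene the calculation returns -7.4 kcal/mol for the (methoxycarbonyl)methyl member and -9.2 kcal/mol for the 4-chlorophenyl member: a difference of 1.8 kcal/mol, and the 4-chlorophenyl member lies lower.

On paper, the 4-chlorophenyl member's reaction forwards and the (methoxycarbonyl)methyl member's backwards add up to an exchange, whose energy is the 4-chlorophenyl member's reaction energy less the (methoxycarbonyl)methyl member's.

On going from the gas phase to the conductor-like model of toluene the reaction energy of the (methoxycarbonyl)methyl member shifts by +0.9 kcal/mol, the one of the 4-chlorophenyl member by 0.0 kcal/mol; that takes the difference from -0.9 kcal/mol to -1.8 kcal/mol: a change of 0.9 kcal/mol.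

From 123 reactions of this class 133 pairs were formed and counted: a reaction energy shifts by 0.3 kcal/mol in the median, a difference by 0.3 kcal/mol (sizes only); eight in ten differences change by 0.5 kcal/mol at most; 91 pairs can be ranked in the gas phase, and in the conductor-like model of toluene the ranking is unchanged in 91, reversed in none and lost, as too close, in none; this pair is one of the pairs counted for the class.

If a pair is a new one of this class, take the difference in the conductor-like model of toluene to be its value in the gas phase: within 0.5 kcal/mol of that value eight times out of ten; the ranking is kept in 91 of 91 ranked pairs; here the difference is no steadier than a single reaction energy, whose median shift is 0.3 kcal/mol against 0.3 kcal/mol; agreement between the two settings is counted; the accuracy of the continuum model is a separate matter.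

The rule, applied to this pair, misses by 0.9 kcal/mol, outside the 0.5 kcal/mol allowed; no ranking can be given in the gas phase; in the conductor-like model of toluene the 4-chlorophenyl member is the lower.

How often such an estimate holds was counted on some computed cases of the class; for further cases it may hold less often.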